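The methyl member is `C/[N+:1]([CH2-:2])=[CH:3]\C#N.C[CH:5]=[CH2:9]>>C[N:1]1[CH2:2][C@@H:5](C)[CH2:9][C@@H:3]1C#N`, and the trifluoromethyl member is `C/[N+:1]([CH2-:2])=[CH:3]\C#N.FC(F)(F)[CH:5]=[CH2:9]>>C[N:1]1[CH2:2][C@@H:5](C(F)(F)F)[CH2:9][C@@H:3]1C#N`. The two reactions shown share their class: either one, taken from left to right as drawn, is a 1,3-dipolar cycloaddition of an azomethine ylide to an alkene.

The methyl member and the trifluoromethyl member share the same azomethine ylide on the left-hand side. In it, N1 carries a formal positive charge and a double bond to C3, which bears a cyano group, and C2 is a methylene end with a formal negative charge. Beside the ylide stands an alkene with C5 double-bonded to C9; C9 is a methylene end, and C5 bears the group that varies. The right-hand side of each member is one neutral molecule, built on a five-membered ring of N1, C2, C5, C9 and C3. Two bonds form, C3-C9 and C2-C5, and they close that ring. C9-C5 drops to a single bond. The double bond at N1 is a single bond on the right-hand side, and the formal charges on N1 and C2 are gone. No pair of atoms bonded on the left-hand side is parted on the right-hand side. The one group changed is the one on C5: a methyl group in the methyl member, a trifluoromethyl group in the trifluoromethyl member. On each side it stands directly on C5, an atom whose bonds change: an alkene carbon on the left-hand side, and on the right-hand side a ring carbon bonded to C2 and C9.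

Both reaction energies are defined alike: the difference between the separate, relaxed molecules of the two sides, with the left-hand side subtracted; neither kind of energy has structures of its own: structures and harmonic frequencies are those of B3LYP-D3(BJ)/def2-SVP; only the kind of energy changes; level and medium stay B3LYP-D3(BJ)/def2-SVP and the gas phase; a difference of 1.0 kcal/mol or less is too close to call; above that, the lower reaction energy is the more negative or less positive one; free energy is meant at 298.15 K, with each molecule as an ideal gas at 1 atm; both reactions join two molecules into one; the entropy lost with the free motion of two molecules enters only the free energy, with a plus sign. In electronic energy the reaction energy of the methyl member is -56.7 kcal/mol and that of the trifluoromethyl member -61.5 kcal/mol, so that the trifluoromethyl member lies 4.8 kcal/mol lower. The methyl member's reaction energy in free energy amounts to -39.3 kcal/mol, the trifluoromethyl member's to -42.9 kcal/mol; the trifluoromethyl member's reaction energy is the lower of the two, by 3.6 kcal/mol. The trifluoromethyl member's reaction energy less the methyl member's equals the energy of an exchange on paper, in which the trifluoromethyl member's reaction runs forwards and the methyl member's backwards. Between electronic energy and free energy the shifts in reaction energy are +17.4 kcal/mol for the methyl member, +18.6 kcal/mol for the trifluoromethyl member: the difference goes from -4.8 kcal/mol to -3.6 kcal/mol, a change of 1.2 kcal/mol. Within the class (381 counted pairs from 354 reactions), a reaction energy shifts by 18.6 kcal/mol in the median, a difference by 0.5 kcal/mol (sizes only); eight in ten differences change by 1.0 kcal/mol at most; ranking is possible in electronic energy for 298 pairs: in free energy the ranking comes out the same in 278, opposite in none, too close to call in 20; that count includes this pair. On a further pair from this class, estimate the difference in free energy by the one in electronic energy; eight times out of ten the two lie within 1.0 kcal/mol; the ranking is kept in 278 of 298 ranked pairs; for a single reaction energy the median shift is 18.6 kcal/mol, two times the difference's 0.5 kcal/mol or more; what is measured is the change of the kind of energy, not the error of the harmonic treatment. The rule, applied to this pair, misses by 1.2 kcal/mol, outside the 1.0 kcal/mol allowed; in electronic energy as in free energy, the lower reaction energy belongs to the trifluoromethyl member.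

How often such an estimate holds was counted on some computed cases of the class; for further cases it may hold less often.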